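`Cc1ccc[n:1]c1.C/C=C/[CH2:8][Br:6]`

Notes to self on this step, for rereading later. `Cc1ccc[n:1]c1` is a six-membered ring with a methyl group on it. N1 is its ring nitrogen, and one ring carbon stands between N1 and the carbon that bears the methyl group. C8 is the methylene carbon of `C/C=C/[CH2:8][Br:6]`. It carries Br6 on one side and a trans carbon-carbon double bond on the other, and the far end of that double bond has a methyl group. The step as drawn: `Cc1ccc[n:1]c1.C/C=C/[CH2:8][Br:6]>>C/C=C/[CH2:8][n+:1]1cccc(C)c1.[Br-:6]`. N1-C8 forms and C8-Br6 breaks. The ring nitrogen ends up with a formal positive charge, and bromide leaves as an anion.

The step drawn here, read from left to right, is a Menshutkin-type alkylation of an azine at nitrogen by an alkyl halide.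

From the structures one would expect N1 to attack C8 from the back, with charge separating along the way. The forecaster reasoned that the medium would stabilize the polar transition state. It reasoned that a primary allylic carbon should be easy to reach. The forecaster expected the neighbouring double bond to conjugate with the bonds being made and broken. That conjugation should lower the barrier against a simple primary halide. The trans double bond with its end methyl was thought to be a mild donor. The forecaster judged that the ring methyl would make N1 a somewhat better nucleophile than the nitrogen of unsubstituted pyridine. It also expected that group to stay clear of the approach. All of this should put the barrier below the generic alkyl bromide case.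

For the whole step, the forecaster reasoned that the medium should stabilize the ions against the neutrals. It thought the new nitrogen-carbon bond would be stronger than the lost carbon-bromine bond. It expected a net release of energy, though a large dispersed anion like bromide should gain less from the medium than a small one.

Now the height of the climb. What follows is electronic energy at ωB97M-V/def2-TZVP on geometries from B3LYP-D3(BJ)/ma-def2-SVP (with p functions on hydrogen) in a conductor-like polarizable continuum model of acetonitrile wherever nothing else is named, with each barrier counted from the separated molecules; the geometries were optimised in that medium too. The calculation gives an 11.7 kcal/mol barrier in electronic energy above the separated molecules at ωB97M-V/def2-TZVP//B3LYP-D3(BJ)/ma-def2-SVP (with p functions on hydrogen) in a conductor-like polarizable continuum model of acetonitrile. The blind forecast of 17.0 kcal/mol for the barrier in electronic energy above the separated molecules at ωB97M-V/def2-TZVP//B3LYP-D3(BJ)/ma-def2-SVP (with p functions on hydrogen) in a conductor-like polarizable continuum model of acetonitrile lies 5.3 kcal/mol over the calculated value.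

Next, the other kinds of energy, one at a time. Going from electronic energy to electronic energy with zero-point energy at B3LYP-D3(BJ)/ma-def2-SVP (with p functions on hydrogen) in a conductor-like polarizable continuum model of acetonitrile moves the barrier, counted from the separated molecules, by 0.2 kcal/mol, which counts as about the same. Enthalpy is the next stop, where the step has a 12.3 kcal/mol barrier in enthalpy above the separated molecules at ωB97M-V/def2-TZVP//B3LYP-D3(BJ)/ma-def2-SVP (with p functions on hydrogen) in a conductor-like polarizable continuum model of acetonitrile. Going from electronic energy to free energy (harmonic, 1 atm) at B3LYP-D3(BJ)/ma-def2-SVP (with p functions on hydrogen) in a conductor-like polarizable continuum model of acetonitrile raises the barrier, counted from the separated molecules, by 10.5 kcal/mol. The saddle point ends up with a 22.2 kcal/mol barrier in free energy (harmonic, 1 atm) above the separated molecules at ωB97M-V/def2-TZVP//B3LYP-D3(BJ)/ma-def2-SVP (with p functions on hydrogen) in a conductor-like polarizable continuum model of acetonitrile.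

The treatment of low modes after Grimme gives each vibration an entropy between that of a harmonic oscillator and that of a free rotor, closer to the rotor the softer the vibration, while zero-point energy and enthalpy stay harmonic. With that treatment the step has a 24.0 kcal/mol barrier in free energy (low modes after Grimme, 1 atm) above the separated molecules at ωB97M-V/def2-TZVP//B3LYP-D3(BJ)/ma-def2-SVP (with p functions on hydrogen) in a conductor-like polarizable continuum model of acetonitrile.

The standard state is the last thing to change. The harmonic treatment then gives a 20.3 kcal/mol barrier in free energy (harmonic, 1 M) above the separated molecules at ωB97M-V/def2-TZVP//B3LYP-D3(BJ)/ma-def2-SVP (with p functions on hydrogen) in a conductor-like polarizable continuum model of acetonitrile. The Grimme treatment gives a 22.1 kcal/mol barrier in free energy (low modes after Grimme, 1 M) above the separated molecules at ωB97M-V/def2-TZVP//B3LYP-D3(BJ)/ma-def2-SVP (with p functions on hydrogen) in a conductor-like polarizable continuum model of acetonitrile.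

Last, where the step leads. The step has a -25.6 kcal/mol reaction energy in electronic energy between the minima at the two ends of the path at B3LYP-D3(BJ)/ma-def2-SVP (with p functions on hydrogen) in a conductor-like polarizable continuum model of acetonitrile. The calculation finds a -22.3 kcal/mol reaction energy in electronic energy between the minima at the two ends of the path at ωB97M-V/def2-TZVP//B3LYP-D3(BJ)/ma-def2-SVP (with p functions on hydrogen) in a conductor-like polarizable continuum model of acetonitrile. The step shows a -18.9 kcal/mol reaction energy in electronic energy between the separate, relaxed molecules of the two sides at ωB97M-V/def2-TZVP//B3LYP-D3(BJ)/ma-def2-SVP (with p functions on hydrogen) in a conductor-like polarizable continuum model of acetonitrile. As for the energy of the overall change, the blind forecast of -9.0 kcal/mol for the reaction energy in electronic energy between the separate, relaxed molecules of the two sides at ωB97M-V/def2-TZVP//B3LYP-D3(BJ)/ma-def2-SVP (with p functions on hydrogen) in a conductor-like polarizable continuum model of acetonitrile lies 9.9 kcal/mol over the calculated value.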